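Oxazol-2-yl member: `Cl[C:5]#[N+:8][O-:3].C[C:6](c1ncco1)=[S:2]>>C[C@:6]1(c2ncco2)[O:3][N:8]=[C:5](Cl)[S:2]1`. Methyl member: `Cl[C:5]#[N+:8][O-:3].C[C:6](C)=[S:2]>>C[C:6]1(C)[O:3][N:8]=[C:5](Cl)[S:2]1`. Taken from left to right as drawn, each of the two reactions is a 1,3-dipolar cycloaddition of a nitrile oxide to a thiocarbonyl group.

Same in both: the nitrile oxide on the left, `Cl[C:5]#[N+:8][O-:3]`, with chlorine on C5, C5 triple-bonded to N8, and N8 carrying O3, formal plus on N8, formal minus on O3. Also the same: one methyl group on C6 of the thiocarbonyl partner, where C6 is double-bonded to S2. The left-hand side of each reaction is these two separate molecules; the right-hand side is a single molecule, a ring of five atoms running C6, O3, N8, C5, S2 and back to C6, with no formal charges left. New on the right, in both members: C5-S2 forms and O3-C6 forms. S2-C6 drops to a single bond. C5-N8 is triple on the left and double on the right. The one group that changes: the second substituent on C6 is an oxazol-2-yl ring in the oxazol-2-yl member, `C[C:6](c1ncco1)=[S:2]`, and a methyl group in the methyl member, `C[C:6](C)=[S:2]`. Either way it sits directly on C6, an atom whose bonds change, on both sides: on the left on the thiocarbonyl carbon, on the right on the ring carbon bonded to both O3 and S2.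

One definition serves both members: right-hand side less left-hand side, taken between the separate, relaxed molecules of the two sides; a difference of 1.0 kcal/mol or less is too close to call; above that, the lower reaction energy is the more negative or less positive one; the four reaction energies are computed at B3LYP-D3(BJ)/def2-SVP for the gas phase; structures are not part of the comparison: reactants and products are those of B3LYP-D3(BJ)/def2-SVP, and so are the harmonic frequencies; the conditions behind a free energy are an ideal gas at 1 atm for each molecule, and 298.15 K; where two molecules become one, the free motion of two is traded for vibration in one, and the entropy so lost puts the reaction energy in free energy above the electronic one. The reaction energies in electronic energy are -43.1 kcal/mol (the oxazol-2-yl member) and -49.1 kcal/mol (the methyl member); the methyl member's reaction energy is the lower of the two, by 6.0 kcal/mol. In free energy the reaction energy of the oxazol-2-yl member is -25.9 kcal/mol and that of the methyl member -31.0 kcal/mol: a difference of 5.1 kcal/mol, and the methyl member lies lower. On paper, the methyl member's reaction forwards and the oxazol-2-yl member's backwards add up to an exchange, whose energy is the methyl member's reaction energy less the oxazol-2-yl member's. The shifts from electronic energy to free energy are +17.2 kcal/mol (the oxazol-2-yl member) and +18.1 kcal/mol (the methyl member); the difference between the two changes by 0.9 kcal/mol, from -6.0 kcal/mol to -5.1 kcal/mol. Within the class (83 counted pairs from 59 reactions), a reaction energy shifts by 16.4 kcal/mol in the median, a difference by 0.8 kcal/mol (sizes only); eight in ten differences change by 1.0 kcal/mol at most; a lower member is named in electronic energy in 55 pairs; in free energy that member stays lower in 53, gives way in none, and the call is too close in 2; this pair is one of the pairs counted for the class. On a further pair from this class, no correction is applied: the difference in electronic energy is taken over in free energy, and eight times out of ten that misses by 1.0 kcal/mol or less; in 53 of the 55 ranked pairs the lower member stays the same; one reaction energy alone shifts by 16.4 kcal/mol in the median, at least double the 0.8 kcal/mol of a difference; what is measured is the change of the kind of energy, not the error of the harmonic treatment. This pair's own difference changes by 0.9 kcal/mol between the two settings, within the rule's 1.0 kcal/mol; the methyl member stays the lower member, in electronic energy and in free energy.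

How often such an estimate holds was counted on some computed cases of the class; for further cases it may hold less often.

With the geometries unchanged, a better level, ωB97M-V/def2-TZVP, gives electronic reaction energies of -52.8 kcal/mol for the oxazol-2-yl member and -57.1 kcal/mol for the methyl member.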